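A: Start from the drawn reactant, `O=C1N[CH:6]=[C:3]([OH:8])[CH2:1]N1`. It is a six-membered cyclic urea. C3 carries the hydroxyl oxygen O8 and is double-bonded to C6, which bears one hydrogen and a ring nitrogen. On the other side of C3 sits the methylene carbon C1, itself attached to the second urea nitrogen.

B: And the product, `[H]/[O+]=[C-]\C1CNC(=O)N1`?

A: There the ring has five members. C1-C6 forms and C1-C3 breaks, so the methylene carbon moves from C3 to its neighbour C6. C3 is left outside the ring, attached only to C6 and O8, and is drawn with a negative formal charge beside a positive one on O8. C3-C6 drops to a single bond, and C3-O8 rises to a double bond.

B: So C1, C3 and C6 are the carbons at work. What shape do they take at the saddle point?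

A: The reacting atoms form a ring of three atoms there. The geometry was optimised at B3LYP-D3(BJ)/def2-SVP.

B: Then my questions. How high is the barrier, and how much does the number move when other levels are applied as single points? Give me the convention before any energy.

A: Throughout, energies are given in electronic energy at B3LYP-D3(BJ)/def2-SVP in the gas phase, unless something else is named, and a barrier is counted from the minimum at the reactant end of the path.

B: Now the barriers, one level after another.

A: For this methylene shift, with the saddle point and the minima on both sides kept as optimised at B3LYP-D3(BJ)/def2-SVP, the barrier in electronic energy above the minimum at the reactant end of the path in the gas phase comes to 85.0 kcal/mol at B3LYP-D3(BJ)/def2-SVP, 85.0 kcal/mol at B3LYP/def2-SVP, 82.4 kcal/mol at M06-2X/def2-TZVP and 80.6 kcal/mol at ωB97M-V/def2-TZVP.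

B: The reaction energies next, in the same order.

A: The geometry's own level gives a 55.1 kcal/mol reaction energy in electronic energy between the minima at the two ends of the path at B3LYP-D3(BJ)/def2-SVP in the gas phase. The single point lacking the dispersion term yields a 55.0 kcal/mol reaction energy in electronic energy between the minima at the two ends of the path at B3LYP/def2-SVP//B3LYP-D3(BJ)/def2-SVP in the gas phase. Next comes a 53.2 kcal/mol reaction energy in electronic energy between the minima at the two ends of the path at M06-2X/def2-TZVP//B3LYP-D3(BJ)/def2-SVP in the gas phase. The fourth level gives a 49.6 kcal/mol reaction energy in electronic energy between the minima at the two ends of the path at ωB97M-V/def2-TZVP//B3LYP-D3(BJ)/def2-SVP in the gas phase.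

B: What does the dispersion term do to the barrier?

A: For this saddle point, at B3LYP-D3(BJ)/def2-SVP, in electronic energy, the D3(BJ) dispersion term moves the barrier, counted from the minimum at the reactant end of the path, by 0.1 kcal/mol, which counts as about the same.

B: And the shifts against the geometry's own level?

A: Taking them in order, in electronic energy in the gas phase, the change from B3LYP-D3(BJ)/def2-SVP to M06-2X/def2-TZVP//B3LYP-D3(BJ)/def2-SVP lowers the barrier, counted from the minimum at the reactant end of the path, by 2.6 kcal/mol.

B: And the remaining one?

A: Here, in electronic energy in the gas phase, the change from B3LYP-D3(BJ)/def2-SVP to ωB97M-V/def2-TZVP//B3LYP-D3(BJ)/def2-SVP lowers the barrier, counted from the minimum at the reactant end of the path, by 4.3 kcal/mol.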